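Which bonds have to be broken in this step, and which have to be made? Read them off the drawing with me: `COC(=O)c1ccc([C:10]2=[C:7](C)[C:2](=[O:9])[C:6](=[O:8])[O:1]2)cc1>>COC(=O)c1ccc([C:10]([C:7](C)=[C:2]=[O:9])=[O:1])cc1.[C-:6]#[O+:8]`. The step drawn here, read from left to right, is a loss of carbon monoxide from a furan-2,3-dione to an alpha-oxoketene.

Two bonds break, O1-C6 and C6-C2, and both of them end at C6. Does a bond form between two atoms that are apart on the left? No, you will find none; what you find on the right are new multiple bonds between atoms that are already neighbours.

What do you have on the left? One molecule, a five-membered ring of four carbons and one oxygen, with two carbonyl groups on adjacent ring carbons. What do you have on the right? Two molecules, and the ring is gone.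

Take the small one. It is C6 and O8, standing alone as carbon monoxide: C6-O8 rises to a triple bond, drawn with a formal negative charge on carbon and a formal positive charge on oxygen.

Now the open chain. O1 has lost its link to C6, and O1-C10 rises to a double bond, which makes C10 a ketone carbon. C7-C10 drops to a single bond. C2-C7 rises to a double bond, and that gives you the ketene end of the chain.

What sits at the reacting atoms? C10 carries a benzene ring with a methyl ester group in the para position, and C7 carries a methyl group.

Throughout this class one molecule becomes two; each reaction energy is the difference between the separate, relaxed molecules of the two sides: what the product side has, less what the reactant side has; geometries, harmonic frequencies and energies are all computed at B3LYP-D3(BJ)/def2-SVP in the gas phase. A correction of -4.3 kcal/mol leads from this step's reaction energy of 25.0 kcal/mol in electronic energy to 20.7 kcal/mol with zero-point energy. The correction is a change in zero-point energy, the energy that every vibration keeps even at absolute zero: one molecule ends as two, so some vibrations have turned into free motion, and the product side holds less zero-point energy. Whatever the class, over 8,144 computed steps in which one molecule becomes two, the largest with 24 non-hydrogen atoms, -3.8 kcal/mol is the median correction, and from -5.0 kcal/mol to -2.4 kcal/mol lie four in five; where no class is known, take 3.8 kcal/mol off the electronic reaction energy and keep a margin of 1.4 kcal/mol. -4.3 kcal/mol is the median correction of 350 counted steps of this one class; four in five of them lie from -4.5 kcal/mol to -3.9 kcal/mol; this step's own correction lies inside that range. For a further step of the class: take 4.3 kcal/mol off its electronic reaction energy to obtain the one with zero-point energy; margin 0.4 kcal/mol, that range's farthest reach from its median; what the margin covers is the correction's spread, not the error of a reaction energy. This step by the coarser rule: 21.2 kcal/mol, against 20.7 kcal/mol from the calculation, a gap of 0.5 kcal/mol, inside that rule's margin of 1.4 kcal/mol. The class's rule on this step: 25.0 kcal/mol less 4.3 kcal/mol gives 20.7 kcal/mol, which is the computed value to the tenth; on this step the class's rule is the closer of the two. For steps of this kind the more reliable ωB97M-V/def2-TZVP puts the electronic reaction energy about 8 kcal/mol lower than B3LYP-D3(BJ)/def2-SVP does, which would make it about +17 kcal/mol for this step.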